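In `Fc1c(F)c(F)c([N:8]=[N+:1]=[N-:9])c(F)c1F.CC(=O)O[CH:6]=[CH2:2]>>CC(=O)O[C@H:6]1[N:8](c2c(F)c(F)c(F)c(F)c2F)[N:1]=[N:9][CH2:2]1`, a pentafluorophenyl ring sits on the azide nitrogen N8 and an acetoxy group sits on the alkene carbon C6, while N9 stands at the free end of the azide and C2 is a plain methylene end. As drawn, from left to right, this step is a 1,3-dipolar cycloaddition of an azide to an alkene. The new bonds are N8-C6 and N9-C2, and C6-C2 and N1-N8 each drop to a single bond. The product carries a five-membered ring.

From these groups alone one would expect a well-matched pair of partners. The forecaster reasoned that the pentafluorophenyl ring would lower the empty orbital of the azide and make it a better acceptor. The oxygen on C6 was thought to raise the filled orbital of the alkene. The forecaster concluded that this match would narrow the frontier gap relative to an unsubstituted aryl azide and a plain alkene, and that the barrier should come down accordingly. The forecaster expected the conversion of two pi bonds into two sigma bonds to release energy, and it reasoned that lost conjugation would offset part of that release. That conjugation would be the one between the azide and the ring, along with the one between the acetoxy oxygen and the alkene.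

How high the saddle point stands depends on how its energy is quoted. The setting, unless another is named: electronic energy, ωB97M-V/def2-TZVP//B3LYP-D3(BJ)/def2-SVP, the gas phase, with a barrier measured from the separated molecules. The calculation assigns the step a 15.0 kcal/mol barrier at ωB97M-V/def2-TZVP//B3LYP-D3(BJ)/def2-SVP in the gas phase, in electronic energy, above the separated molecules. The blind forecast of 18.0 kcal/mol for the barrier in electronic energy above the separated molecules at ωB97M-V/def2-TZVP//B3LYP-D3(BJ)/def2-SVP in the gas phase lies 3.0 kcal/mol over the calculated value.

The same saddle point can also be viewed through other methods. Level after level on the same structures (the saddle point and the minima on both sides, from B3LYP-D3(BJ)/def2-SVP), the barrier in electronic energy above the separated molecules in the gas phase reads 8.6 kcal/mol at B3LYP-D3(BJ)/def2-SVP, 17.6 kcal/mol at B3LYP/6-31G(d), 13.6 kcal/mol at M06-2X/6-311+G(d,p), 13.1 kcal/mol at PBE0-D3(BJ)/def2-TZVP and 15.0 kcal/mol at ωB97M-V/def2-TZVP. Taking the geometry's own method as the reference, in electronic energy in the gas phase, the change from B3LYP-D3(BJ)/def2-SVP to B3LYP/6-31G(d)//B3LYP-D3(BJ)/def2-SVP raises the barrier, counted from the separated molecules, by 9.0 kcal/mol. The second comparison concerns another functional and basis set: in electronic energy in the gas phase, the change from B3LYP-D3(BJ)/def2-SVP to M06-2X/6-311+G(d,p)//B3LYP-D3(BJ)/def2-SVP raises the barrier, counted from the separated molecules, by 5.0 kcal/mol. The third reads the same way: in electronic energy in the gas phase, the change from B3LYP-D3(BJ)/def2-SVP to PBE0-D3(BJ)/def2-TZVP//B3LYP-D3(BJ)/def2-SVP raises the barrier, counted from the separated molecules, by 4.5 kcal/mol.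

The path then arrives at the product. The step closes with a -28.5 kcal/mol reaction energy at ωB97M-V/def2-TZVP//B3LYP-D3(BJ)/def2-SVP in the gas phase, in electronic energy, between the minima at the two ends of the path. The geometry's own method yields a -20.5 kcal/mol reaction energy at B3LYP-D3(BJ)/def2-SVP in the gas phase, in electronic energy, between the minima at the two ends of the path. The two sides show a -36.3 kcal/mol reaction energy at ωB97M-V/def2-TZVP//B3LYP-D3(BJ)/def2-SVP in the gas phase, in electronic energy, between the separate, relaxed molecules of the two sides. The blind forecast of -30.0 kcal/mol for the reaction energy in electronic energy between the separate, relaxed molecules of the two sides at ωB97M-V/def2-TZVP//B3LYP-D3(BJ)/def2-SVP in the gas phase lies 6.3 kcal/mol over the calculated value.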